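In `[H]/[N:9]=[N:7]/[C:8](=O)[NH2:6]>>O=[C:8]=[N:7][NH:9][NH2:6]`, one bond has to be made, N6-N9, and one has to be broken, C8-N6. The amino nitrogen N6 starts on the carbonyl carbon C8 and ends on N9, the nitrogen that carries the hydrogen. In the same step C8-N7 rises to a double bond and N7-N9 drops to a single bond. C8 keeps its oxygen, and the product holds a chain of three nitrogens, N7, N9 and N6. At the saddle point the reacting atoms form a ring of four atoms: N6, C8, N7 and N9.

That saddle point and the minima on both sides of it were optimised at B3LYP-D3(BJ)/def2-SVP in the gas phase. The energies at B3LYP/def2-SVP and M06-2X/def2-TZVP are single points on those structures. What, then, does each of these two levels do to the barrier of this migration? How high is the barrier at each of the three? And what reaction energy does each of them assign to the step?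

The level is B3LYP-D3(BJ)/def2-SVP in the gas phase and the energies are given in electronic energy, unless something else is named; a barrier is counted from the minimum at the reactant end of the path. Take first the level that keeps the basis set of the geometry's own level; in the calculation, set against B3LYP-D3(BJ)/def2-SVP, B3LYP/def2-SVP//B3LYP-D3(BJ)/def2-SVP moves the barrier, counted from the minimum at the reactant end of the path, by 0.1 kcal/mol, which counts as about the same, both in electronic energy in the gas phase. Turning to the level that differs in both functional and basis set, set against B3LYP-D3(BJ)/def2-SVP, M06-2X/def2-TZVP//B3LYP-D3(BJ)/def2-SVP raises the barrier, counted from the minimum at the reactant end of the path, by 4.6 kcal/mol, both in electronic energy in the gas phase.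

Now the barriers themselves, beginning with the level on which the structures rest. The calculation places the saddle point of this migration behind a 68.2 kcal/mol barrier in electronic energy above the minimum at the reactant end of the path at B3LYP-D3(BJ)/def2-SVP in the gas phase. The first of the single points yields a 68.3 kcal/mol barrier in electronic energy above the minimum at the reactant end of the path at B3LYP/def2-SVP//B3LYP-D3(BJ)/def2-SVP in the gas phase. The second yields a 72.8 kcal/mol barrier in electronic energy above the minimum at the reactant end of the path at M06-2X/def2-TZVP//B3LYP-D3(BJ)/def2-SVP in the gas phase.

What separates the two ends of the path, where the isocyanate-bearing chain stands against the starting molecule? The optimised minima give a reaction energy of 25.2 kcal/mol in electronic energy between the minima at the two ends of the path at B3LYP-D3(BJ)/def2-SVP in the gas phase. The first of the single points yields a reaction energy of 24.8 kcal/mol in electronic energy between the minima at the two ends of the path at B3LYP/def2-SVP//B3LYP-D3(BJ)/def2-SVP in the gas phase. The second yields a reaction energy of 25.8 kcal/mol in electronic energy between the minima at the two ends of the path at M06-2X/def2-TZVP//B3LYP-D3(BJ)/def2-SVP in the gas phase.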